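On the left of `CC(=O)N(C)c1cc[c:6]([O:1][C:9](C)=[S:7])cc1>>CC(=O)N(C)c1cc[c:6]([S:7][C:9](C)=[O:1])cc1`, ring carbon C6 carries O1, and O1 is joined to C9, which bears a methyl group and a double bond to S7. On the right, C6 carries S7, and C9 keeps its methyl group and has a double bond to O1. Across the six-membered ring from C6 stands a nitrogen with a methyl group and an acetyl group, drawn alike on both sides of the arrow. As drawn, from left to right, this step is a 1,3 shift of an aryl group from oxygen to sulfur in O-aryl thiono compounds. As drawn, C6-S7 forms and C6-O1 breaks in the same step, O1-C9 rises to a double bond and C9-S7 drops to a single bond.

The saddle point between these two structures and the minima on both sides were optimised at B3LYP-D3(BJ)/def2-SVP in gas phase, and every other level named from now on is a single point on those structures. How high is the barrier at the level of the optimisation, what is the reaction energy, and how far do the two numbers differ from level to level? Unless something else is named, an energy here is an electronic energy at B3LYP-D3(BJ)/def2-SVP in the gas phase and a barrier is counted from the reactant at its lowest located minimum. The calculation gives a 41.6 kcal/mol barrier in electronic energy above the reactant at its lowest located minimum at B3LYP-D3(BJ)/def2-SVP in the gas phase. For the two ends of the step, it yields a reaction energy of -11.0 kcal/mol in electronic energy between the reactant and the product, each at its lowest located minimum at B3LYP-D3(BJ)/def2-SVP in the gas phase.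

What does another basis set give? B3LYP-D3(BJ)/6-31G(d) differs from the level of the optimisation in the basis set alone. This single point returns a 41.1 kcal/mol barrier in electronic energy above the reactant at its lowest located minimum at B3LYP-D3(BJ)/6-31G(d)//B3LYP-D3(BJ)/def2-SVP in the gas phase. For the two ends, the result is a reaction energy of -10.4 kcal/mol in electronic energy between the reactant and the product, each at its lowest located minimum at B3LYP-D3(BJ)/6-31G(d)//B3LYP-D3(BJ)/def2-SVP in the gas phase. Going from B3LYP-D3(BJ)/def2-SVP to B3LYP-D3(BJ)/6-31G(d)//B3LYP-D3(BJ)/def2-SVP, in electronic energy in the gas phase, moves the barrier, counted from the reactant at its lowest located minimum, by 0.5 kcal/mol: the two values count as about the same.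

Removing the dispersion term from the level of the optimisation leaves B3LYP/def2-SVP. This single point delivers a 41.9 kcal/mol barrier in electronic energy above the reactant at its lowest located minimum at B3LYP/def2-SVP//B3LYP-D3(BJ)/def2-SVP in the gas phase. The two ends are separated by a reaction energy of -10.6 kcal/mol in electronic energy between the reactant and the product, each at its lowest located minimum at B3LYP/def2-SVP//B3LYP-D3(BJ)/def2-SVP in the gas phase. Going from B3LYP-D3(BJ)/def2-SVP to B3LYP/def2-SVP//B3LYP-D3(BJ)/def2-SVP, in electronic energy in the gas phase, moves the barrier, counted from the reactant at its lowest located minimum, by 0.3 kcal/mol: the two values count as about the same.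

Placing that functional on the second basis set leads to B3LYP/6-31G(d). The calculation there comes to a 41.4 kcal/mol barrier in electronic energy above the reactant at its lowest located minimum at B3LYP/6-31G(d)//B3LYP-D3(BJ)/def2-SVP in the gas phase. The two ends of the step stand at a reaction energy of -10.0 kcal/mol in electronic energy between the reactant and the product, each at its lowest located minimum at B3LYP/6-31G(d)//B3LYP-D3(BJ)/def2-SVP in the gas phase. Going from B3LYP-D3(BJ)/def2-SVP to B3LYP/6-31G(d)//B3LYP-D3(BJ)/def2-SVP, in electronic energy in the gas phase, moves the barrier, counted from the reactant at its lowest located minimum, by 0.2 kcal/mol: the two values count as about the same.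

The last level brings a different functional and a different basis set. This single point returns a 46.2 kcal/mol barrier in electronic energy above the reactant at its lowest located minimum at M06-2X/def2-TZVP//B3LYP-D3(BJ)/def2-SVP in the gas phase. Between the two ends, it yields a reaction energy of -10.9 kcal/mol in electronic energy between the reactant and the product, each at its lowest located minimum at M06-2X/def2-TZVP//B3LYP-D3(BJ)/def2-SVP in the gas phase. Going from B3LYP-D3(BJ)/def2-SVP to M06-2X/def2-TZVP//B3LYP-D3(BJ)/def2-SVP, in electronic energy in the gas phase, raises the barrier, counted from the reactant at its lowest located minimum, by 4.6 kcal/mol.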